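`[C-:6]#[O+:2].C[N:1](C)[C:3](=O)NN`

Look at the one thing that changes between today's two reactions: the group on C3. In the hydrazinyl member the urea is `CN(C)C(=O)NN`, in the methylamino member it is `CNC(=O)N(C)C`. The other reactant, `[C-]#[O+]`, is the same in both.

What has to happen? Read the labelled reaction of the hydrazinyl member: `[C-:6]#[O+:2].C[N:1](C)[C:3](=O)NN>>C[N:1](C)[C:6](=[O:2])[C:3](=O)NN`. The carbon atom C6 is placed between N1 and C3. C6-C3 forms, N1-C6 forms, and N1-C3 breaks. The three reacting atoms make a three-membered ring at the saddle point. Where does the varied group sit? Directly on C3, an atom that takes on one bond and gives up another.

You now have several open questions. What does the change on C3 do to the barrier? How far has each bond at C3 come at the saddle point? What charge sits on the reacting atoms?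

A word on conventions: energies are given in electronic energy at B3LYP-D3/TZVP in the gas phase, unless something else is named, and a barrier is counted from the separate reactants, each as the data set optimised it on its own. The energies are the RGD1 data set's own, at B3LYP-D3/TZVP; the set assigned each saddle point to its reaction with a trained classifier and reports no path followed from any of them at a DFT level; bond orders and charges are ours, at B3LYP-D3(BJ)/def2-SVP on the data set's geometries. On the barrier, the calculation gives this result: the barrier in electronic energy at B3LYP-D3/TZVP in the gas phase (above the separate reactants, each as the data set optimised it on its own) of the hydrazinyl member and that of the methylamino member lie 0.5 kcal/mol apart, which counts as about the same.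

Now the saddle points themselves. Note that by bond order is meant the Wiberg bond order in the IAO basis, by charge the IAO charge, at B3LYP-D3(BJ)/def2-SVP on the data set's geometries. The varied group stands on C3. Ask about the new bond at that atom: at the transition state of the hydrazinyl member, C6-C3 is further along than N1-C6, and C6-C3 is further along than N1-C3 at the transition state of the hydrazinyl member. And the average over the three bonds? The calculation finds that the mean share of their change in bond order that the three forming and breaking bonds have made at the transition state of the methylamino member, 56%, and that at the transition state of the hydrazinyl member, 56%, are about the same. As for position, the transition state is central in both members.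

How evenly do the bonds change? The calculation finds that the synchronicity at the transition state of the methylamino member, 0.89, is larger than that at the transition state of the hydrazinyl member, 0.71.

Next the charges. On the atom that bears the varied group, the charge on C3 at the transition state of the hydrazinyl member, 0.42 e, is more negative than that at the transition state of the methylamino member, 0.45 e. On the inserting carbon, the charge on C6 at the transition state of the methylamino member, 0.22 e, is more negative than that at the transition state of the hydrazinyl member, 0.37 e. For the nitrogen the calculation gives a charge of -0.18 e on N1 at the transition state of the hydrazinyl member and a charge of -0.16 e on N1 at the transition state of the methylamino member.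

What about the product side, `CN(C)C(=O)C(=O)NN` against `CNC(=O)C(=O)N(C)C`? The calculation finds that the reaction energy in electronic energy at B3LYP-D3/TZVP in the gas phase (between the molecules of the two sides, each as the data set optimised it on its own) for the hydrazinyl member, -14.1 kcal/mol, is higher than that for the methylamino member, -16.0 kcal/mol.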